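Which bonds have to be made and broken in `C=[CH:3][C:4](C)([CH:8]=[O:1])[NH:7]C>>C=[CH:3][CH:8]([OH:1])/[C:4](C)=[N:7]/C`, and what do I allow for on the barrier of this step?

Let us take it patiently: C8-C3 and O1-H7 have to be made, and C4-C3 and N7-H7 have to be broken. This step is classed by the bonds that change in it: a carbon-carbon bond forms, a hydrogen-oxygen bond forms, a carbon-carbon bond breaks, a hydrogen-nitrogen bond breaks, a carbon-nitrogen single bond becomes a double bond and a carbon-oxygen double bond becomes a single bond; the other members are steps that start from one molecule, taken from a public data set and computed anew, that share this pattern. Membership goes by the changing bonds and by which of them share an atom, not by what else the molecule bears; the largest member has 10 non-hydrogen atoms.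

Look at the reactant, an open-chain amino aldehyde. Its C4 carries four groups: a methyl group, the vinyl group through C3, the formyl carbon C8 with its double bond to O1, and the nitrogen N7, which bears H7 and a methyl group of its own. C3 bears one hydrogen and is double-bonded to a terminal methylene, and C8 bears one hydrogen. At the saddle point the reacting atoms form a ring of six atoms.

The product is an open-chain imine with a secondary alcohol on the neighbouring carbon. C4-N7 rises to a double bond, and C4 now bears that nitrogen, its methyl group and C8. C8-O1 drops to a single bond, and C8 now bears the vinyl group, the hydroxyl oxygen O1 with the former H7, and its hydrogen.

On geometries from B3LYP-D3(BJ)/def2-SVP throughout: electronic energies in the gas phase, with barriers from the minimum at the reactant end of the path. Between M06-2X/def2-TZVP and ωB97M-V/def2-TZVP this step's barrier moves by +0.9 kcal/mol: from 34.9 kcal/mol to 35.8 kcal/mol. Its class, 60 steps computed alike, has a median of +0.2 kcal/mol for that change, with eight of ten from -0.9 kcal/mol to +2.9 kcal/mol: this step lies inside that span. The class's median move is small, +0.2 kcal/mol, so it is the allowance that counts; take the barrier at M06-2X/def2-TZVP of a next step computed alike and add the median of its class; the barrier at ωB97M-V/def2-TZVP should lie within 2.7 kcal/mol of that: in the class itself that held for eight of ten or more of the steps. Taken as it is, this step's barrier at M06-2X/def2-TZVP misses the one at ωB97M-V/def2-TZVP by 0.9 kcal/mol; the class's median added gives a sum of 35.1 kcal/mol, 0.7 kcal/mol away: within the allowance. This step belongs to the 60 steps counted.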